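The starting molecule in `C/[N:6]=[CH:4]/[CH:1]=[CH:8]\[O:2][C:5](=O)c1ccc(Br)cc1>>C[N:6](/[CH:4]=[CH:1]\[CH:8]=[O:2])[C:5](=O)c1ccc(Br)cc1` is an open chain with a different group at each end. At one end, N6 carries a methyl group and is double-bonded to C4, which makes it an imine nitrogen. C4 bears one hydrogen and is joined by a single bond to C1. C1 and C8 share a carbon-carbon double bond, and each bears one hydrogen. C8 is joined to O2, the single-bonded oxygen of an ester, and O2 is joined to C5, the carbonyl carbon of that ester. C5 carries its carbonyl oxygen and a benzene ring, and the ring has a bromine atom opposite the point where C5 is attached. Counting along the chain, N6 and O2 are separated by three carbons: C4, C1 and C8.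

The reaction moves C5 from one end of the chain to the other: N6-C5 forms and O2-C5 breaks in the same step. Along the chain, N6-C4 drops to a single bond, C4-C1 rises to a double bond, C1-C8 drops to a single bond and C8-O2 rises to a double bond. New in the product is an amide at N6, which now bears the methyl group, C4 and C5, and an aldehyde at the other end, where O2 bears only C8.

36 reactions that we have computed ourselves make up a card (a summary in numbers, counted over reactions of one class) of this reaction's class: each is, as drawn, a 1,5-shift of an acyl group from oxygen to nitrogen; these reactions all start from a 3-(methylimino)prop-1-enyl carboxylate, carbonate, carbamate or thiocarbonate, a 3-(methylimino)prop-1-enyl acetate with a group at position 2, a 3-iminoprop-1-enyl acetate with a carbon group other than methyl on nitrogen, or a 3-(methylimino)prop-1-enyl carboxylate with methyl at position 1 (the carbon that bears oxygen) and a carbon group at position 3 (the imine carbon). Electronic energies throughout, at ωB97M-V/def2-TZVP//B3LYP-D3(BJ)/def2-SVP in the gas phase; barriers are measured from the minimum at the reactant end of the path. From 7.3 kcal/mol to 15.5 kcal/mol run the middle eight tenths of the card's barriers; the median of all is 10.2 kcal/mol. With each member left out in turn, the median of the others misses its barrier by 2.1 kcal/mol on the mean and comes within two kcal/mol for 58% of them. For this reaction, left out of the count, the card says 10.3 kcal/mol. 9.7 kcal/mol is the barrier from this reaction's own calculation. Against the card's middle eight tenths this barrier lies inside the span. Estimate and calculation lie 0.6 kcal/mol apart, the estimate too high; on the mean the card errs by 2.1 kcal/mol, so this miss is the smaller. At the saddle point, N6-C5 measures 1.83 Å to 1.88 Å in eight of ten of the card's reactions, 1.84 Å by the card's estimate and 1.83 Å in the calculation; O2-C5 measures 1.50 Å to 1.60 Å in eight of ten of the card's reactions, 1.55 Å by the card's estimate and 1.54 Å in the calculation.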